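We begin at the reactant end of the path, with both partners on the board and every bond as drawn. This is the step we want to walk through: `CC[C:9]#[N+:2][N-:8]C.COB(OC)[C:7]#[CH:4]>>CC[c:9]1[n:2][n:8](C)[cH:4][c:7]1B(OC)OC`. The step drawn here, read from left to right, is a 1,3-dipolar cycloaddition of a nitrile imine to an alkyne.

Take the first partner, `CC[C:9]#[N+:2][N-:8]C`. An ethyl group sits on C9, C9 is joined to N2 by a triple bond, N2 carries a formal positive charge, and N8 next to it carries a formal negative charge and a methyl group. The other partner is `COB(OC)[C:7]#[CH:4]`. Its triple bond joins C7 and C4; C7 bears a boron atom with two methoxy groups, and C4 bears a hydrogen.

Let us read the drawing for what has to happen. Two bonds form, C9-C7 and N8-C4. That pairs the ethyl-bearing carbon C9 with the boron-bearing carbon C7, and the methyl-bearing nitrogen N8 with the hydrogen-bearing carbon C4. On the right of the drawing, C9, N2, N8, C4 and C7 make up a five-membered ring, with the ethyl group, the methyl group and the boron atom all in place on it. C9-N2 and C7-C4 are triple bonds on the left and ring bonds on the right, and N2-N8 is a ring bond there as well.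

We fix our terms in the corner of the board. Here the level is B3LYP-D3(BJ)/def2-SVP in the gas phase, energies are told in electronic energy and a barrier is measured from the complex of the two partners, save where something else is named. By bond order is meant the Wiberg bond order in the IAO basis.

Our pens go to the two new bonds, C9-C7 and N8-C4, and we read them at the opening of the stretch: 1% of the way along the stretch of the path in which the bonds change, the electronic energy at B3LYP-D3(BJ)/def2-SVP in the gas phase lies 3.9 kcal/mol above the complex of the two partners; C9-C7 measures 2.70 Å (bond order 0.06), N8-C4 measures 2.50 Å (0.10).

Where on this stretch does the transition state lie? The transition state lies at 19% of the stretch of the path in which the bonds change. How far have the bond changes come at that point? Judged by how far the bond changes have come at the transition state, 16% on average (under 40% early, over 60% late), the transition state is early; the per cent of the stretch says where it lies on the way, which is another measure. The path runs in one stage.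

And how high does the transition state stand? The calculation gives a 6.5 kcal/mol barrier at B3LYP-D3(BJ)/def2-SVP in the gas phase, in electronic energy, above the complex of the two partners. Beside it stands an 8.2 kcal/mol barrier at ωB97M-V/def2-TZVP//B3LYP-D3(BJ)/def2-SVP in the gas phase, in electronic energy, above the complex of the two partners.

We return to C9-C7 and N8-C4 and read them again: 75% of the way along the stretch of the path in which the bonds change, the electronic energy at B3LYP-D3(BJ)/def2-SVP in the gas phase lies 65.3 kcal/mol below the complex of the two partners; C9-C7 measures 1.64 Å (bond order 1.05), N8-C4 measures 1.41 Å (1.15). Then the path goes on beyond the point at 75% of that stretch: the energy there is still 34.5 kcal/mol above the minimum at the product end of the path. The whole step carries a -99.8 kcal/mol reaction energy at B3LYP-D3(BJ)/def2-SVP in the gas phase, in electronic energy, between the minima at the two ends of the path.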